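What sits at the reacting atoms can be read off the reaction as drawn: `C[C:9]#[N+:4][CH-:3][C:7](Cl)=[CH2:8]>>C[C:9]1=[N:4][CH:3]=[C:7](Cl)[CH2:8]1`. As drawn, from left to right, this step is a 1,5-electrocyclisation of a C-vinyl nitrile ylide.

Which groups stand at the ends of the reacting chain? The chain runs through five atoms: C9, N4, C3, C7 and C8. C9 is one end; it carries a methyl group and is tied to N4 by a triple bond. C8 is the other end, a methylene end joined to C7 by a double bond.

What lies between those ends? N4 bears the formal positive charge and has no substituent beyond its two chain neighbours. C3, beside it, bears the formal negative charge and one hydrogen. C7 bears the chlorine atom and is bonded directly to C3.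

Which bond is new? C9 and C8 share no bond in the reactant, and C9-C8 forms here, joining the two ends of the chain. No bond breaks in this step.

What becomes of the multiple bonds? C7-C8 drops to a single bond. C3-C7 rises to a double bond. C9-N4, triple as drawn in the reactant, is double as drawn in the product.

What does the product hold that the reactant lacks? The product `C[C:9]1=[N:4][CH:3]=[C:7](Cl)[CH2:8]1` is a neutral five-membered ring of four carbon atoms and one nitrogen atom. In that ring C9 still bears its methyl group, C7 its chlorine atom and C3 its hydrogen, and C8 now stands as a ring methylene between C7 and C9.

Geometries from B3LYP-D3(BJ)/def2-SVP; on them electronic energies in the gas phase, barriers from the reactant at its lowest located minimum. This step's barrier is 14.2 kcal/mol at B3LYP-D3(BJ)/def2-SVP and 13.3 kcal/mol at B3LYP-D3(BJ)/def2-TZVP: it moves by -0.9 kcal/mol. Of its class 66 steps are computed alike: for them that move has a median of -0.7 kcal/mol, and eight of ten lie between -1.2 kcal/mol and -0.5 kcal/mol: this step lies inside that span. In eight of ten or more of these steps the class's median, added to the barrier at B3LYP-D3(BJ)/def2-SVP, gave the barrier at B3LYP-D3(BJ)/def2-TZVP to within 0.5 kcal/mol: on a next step of the class computed alike allow for that much. This step's own sum, 13.5 kcal/mol, misses its barrier at B3LYP-D3(BJ)/def2-TZVP by 0.2 kcal/mol: within the allowance; with nothing added the two barriers lie 0.9 kcal/mol apart; this step is itself among the 66 steps counted.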